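Start with what the forecaster had in front of it: the structures and the bonds that change, which is what you have here, `FC(F)(F)c1ccc([C@H:8]([CH2:7][CH:3]=[CH2:6])[CH:1]=[CH2:5])cc1>>FC(F)(F)c1ccc(/[CH:8]=[CH:1]/[CH2:5][CH2:6][CH:3]=[CH2:7])cc1`. It had no number of the calculation: no energy, no length, no bond order.

As drawn, from left to right, this step is a Cope rearrangement.

Read the drawing with me. C8 carries the aryl ring with its trifluoromethyl group. It also carries C1, double-bonded to C5, and C7, which is joined to C3, double-bonded to C6. In the product C7-C8 breaks and C6-C5 forms. C3-C7 and C8-C1 each rise to a double bond, and C6-C3 and C1-C5 each drop to a single bond. Walk round C5, C1, C8, C7, C3 and C6 and you have the ring of six atoms in which all this happens.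

What would you reason from that drawing? The forecaster judged the aryl ring on C8 to be the key feature. It reasoned that the new double bond at C8 would be conjugated with the ring, and that this would make the step exothermic. The forecaster argued that an aryl group at the end where the bond breaks should lower the barrier. It thought the same group would stretch C7-C8 and leave C6-C5 long at the transition state. The forecaster concluded that an exothermic step would have an early transition state.

Now to the calculation, and you begin with the energy. How high is the climb? For the numbers that follow, the level is ωB97M-V/def2-TZVP//B3LYP-D3(BJ)/def2-SVP in the gas phase, the energies are given in electronic energy and a barrier is counted from the reactant at its lowest located minimum, unless something else is named. This step has a barrier that comes to 35.4 kcal/mol in electronic energy above the reactant at its lowest located minimum at ωB97M-V/def2-TZVP//B3LYP-D3(BJ)/def2-SVP in the gas phase. The blind forecast of 28.0 kcal/mol for the barrier in electronic energy above the reactant at its lowest located minimum at ωB97M-V/def2-TZVP//B3LYP-D3(BJ)/def2-SVP in the gas phase lies 7.4 kcal/mol under the calculated value. For the two ends of the step, next comes a reaction energy of -3.5 kcal/mol in electronic energy between the reactant and the product, each at its lowest located minimum at ωB97M-V/def2-TZVP//B3LYP-D3(BJ)/def2-SVP in the gas phase.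

What does the saddle point look like? Its six ring atoms lie roughly as in the chair form of cyclohexane. Take the bond that breaks. You begin with C7-C8 at 1.55 Å at the reactant end of the path, and the saddle point has C7-C8 at 2.13 Å at the transition state. The forecast of 2.05 Å for C7-C8 is 0.08 Å shorter than the calculated value and counts as a hit.

And the bond that forms? Here the saddle point has C6-C5 at 2.20 Å, and the path ends with C6-C5 at 1.55 Å at the product end of the path. The blind forecast of 2.25 Å for C6-C5 at the transition state is 0.05 Å longer than the calculated value and counts as a hit. Set side by side, C6-C5 at the transition state, 2.20 Å, is longer than C7-C8, 2.13 Å.

Lengths are one measure; what do the electrons say? Bond orders are Wiberg bond orders in the IAO basis and charges are IAO charges, at B3LYP-D3(BJ)/def2-SVP. Look at the two carbons of the bond that breaks. The path opens with C8 with a charge of -0.10 e at the reactant end of the path, and the saddle point has C8 with a charge of -0.12 e at the transition state. Its partner starts from C7 with a charge of -0.23 e at the reactant end of the path and stands at C7 with a charge of -0.25 e at the transition state on reaching the saddle point.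

How far have the bonds come at that point? For the sigma bonds, the optimised structure has a C6-C5 bond order of 0.39 and a C7-C8 bond order of 0.44. On the side of the new double bonds, you find a C3-C7 bond order of 1.42 and a C8-C1 bond order of 1.36. On the side of the old double bonds, you find a C6-C3 bond order of 1.49 and a C1-C5 bond order of 1.52.

Put those as shares of the whole journey. C6-C5 has made 39% of its change in bond order, and C7-C8 has made 54% of its change in bond order. The two forming and breaking bonds have made 47% of their change in bond order on average. Along the path the bonds change in one stage.

And the position of the transition state on the path? The blind forecast that the transition state would be early does not hold: the transition state is central.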